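Which groups sit at the reacting atoms? In the carbodiimide `Brc1ccc([N:1]=[C:4]=[N:8]c2ccc(Br)cc2)cc1`, N1 and N8 each carry a para-bromophenyl group, one on either side of the carbon C4. The two groups are the same, so the molecule reads alike from either end. The other reactant, `[O:3]=[CH:5][OH:10]`, is formic acid. Its carbon C5 bears a hydrogen as its one substituent beside the doubly bonded oxygen O3 and the hydroxyl oxygen O10, and O10 carries H10. The product side is a single molecule, `Brc1ccc([NH:1]/[C:4](=[N:8]/c2ccc(Br)cc2)[O:3][CH:5]=[O:10])cc1`, which holds every atom of both reactants.

The step drawn here, read from left to right, is an addition of a carboxylic acid to a carbodiimide over a ring of six, giving the O-acylisourea.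

Which oxygen of the acid is bonded to C4 on the product side? It is O3, the oxygen drawn double to C5 among the reactants, and C4-O3 is a new bond. O3 now links C4 to a formyl group.

Where does H10 stand on the product side? The drawing places it on N1, and N8 bears no hydrogen there. N1-H10 is a new bond, and O10-H10 breaks.

What becomes of the bonds next to these? N1-C4 drops to a single bond. O3-C5 also drops to a single bond, and C5-O10 rises to a double bond, which makes O10 the terminal oxygen of the formyl group.

A single level serves throughout, B3LYP-D3(BJ)/def2-SVP in the gas phase, for geometries and harmonic frequencies too; both reaction energies are taken between the separate, relaxed molecules of the two sides, the reactant side's energy being taken off the product side's; throughout this class two molecules become one.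

This step has an electronic reaction energy of -18.7 kcal/mol; with zero-point energy it stands at -15.9 kcal/mol: a correction of +2.8 kcal/mol.

Every vibration keeps some energy even at absolute zero, its zero-point energy, and the correction is the change of that energy; one molecule made from two has more vibrations than the two had together.

Taking every class together, over 30,156 computed steps in which two molecules become one, none larger than 28 non-hydrogen atoms, +4.5 kcal/mol is the median correction, and from +3.4 kcal/mol to +5.6 kcal/mol lie four in five; for a similar step of a class not counted here the rule by the count of molecules says: add 4.5 kcal/mol to its electronic reaction energy; margin 1.1 kcal/mol. That margin comes from the classes counted, most of them cycloadditions, and holds less often outside them.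

+2.7 kcal/mol is the median correction of 71 counted steps of this one class; four in five of them lie from +2.5 kcal/mol to +3.0 kcal/mol; this step's own correction lies inside that range.

On a further step of the class the estimate of the reaction energy with zero-point energy is its electronic reaction energy plus 2.7 kcal/mol, with a margin of 0.3 kcal/mol (how far that range reaches from its median: at least four in five of the counted steps stay within that margin); such a margin covers the correction alone and says nothing of how accurate either reaction energy is.

On this step the rule by the count of molecules gives -14.2 kcal/mol against -15.9 kcal/mol computed: 1.7 kcal/mol apart, outside the count's margin of 1.1 kcal/mol.

With the class's median instead, -18.7 kcal/mol plus 2.7 kcal/mol makes -16.0 kcal/mol, 0.1 kcal/mol away from the computed -15.9 kcal/mol, inside the class's margin of 0.3 kcal/mol; the nearer estimate is the class's.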